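`F[C:1]1=[C:7](Cl)[C:10](=[O:8])[C:9](=[O:3])[O:2]1`

Do O2-C9 and C9-C10 have to be broken, and does any bond have to be made, in `F[C:1]1=[C:7](Cl)[C:10](=[O:8])[C:9](=[O:3])[O:2]1>>[O+:3]#[C-:9].F[C:1](=[O:2])[C:7](Cl)=[C:10]=[O:8]`? As drawn, from left to right, this step is a loss of carbon monoxide from a furan-2,3-dione to an alpha-oxoketene.

Two bonds break, O2-C9 and C9-C10, and no bond forms between atoms that were apart. Both hold C9, which carries O3 as a carbonyl oxygen.

What does the reactant carry at the other atoms? It is a five-membered ring of four carbons and one oxygen. O2 joins C9 to C1, C1 bears fluorine and a double bond to C7, C7 bears chlorine, and C10 bears O8.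

What becomes of these atoms? C9 leaves with O3 as carbon monoxide, with C9-O3 drawn as a triple bond. O2-C1 rises to a double bond and C7-C1 drops to a single bond, which makes C1 an acid fluoride carbon. C10-C7 rises to a double bond, which gives the ketene at C10.

The level is B3LYP-D3(BJ)/def2-SVP throughout, and the kind of energy is electronic; nothing was optimised in a solvent model: the gas-phase geometries are kept, and the energy in such a model is computed on them as they are; a barrier is counted from the reactant at its lowest located minimum.

For this step the calculation gives a barrier of 18.4 kcal/mol in a conductor-like polarizable continuum model of acetonitrile and of 19.2 kcal/mol in the SMD (solvation model based on density) continuum model of acetonitrile; that makes a shift of +0.8 kcal/mol.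

Among the steps counted for the class, 368 in all, eight of ten shifts lie from +0.9 kcal/mol to +1.5 kcal/mol, around a median of +1.2 kcal/mol; this step is one of the counted; it lies below that span.

Where a further step of this class comes in, to get the barrier in the SMD model of acetonitrile, add 1.2 kcal/mol to the one in the conductor-like model of acetonitrile; the margin that goes with the estimate is 0.3 kcal/mol, the span's greatest distance from the median; that margin is on the change of model alone.

On the present step 18.4 kcal/mol plus 1.2 kcal/mol comes out at 19.6 kcal/mol, and the calculation in the SMD model of acetonitrile has 19.2 kcal/mol; the gap, 0.4 kcal/mol, lies outside the margin; without the 1.2 kcal/mol of the rule the gap is 0.8 kcal/mol.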